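In `CCC[N:6]([C:8](C)=O)/[C:9](C)=[N:3]/CC>>CCC/[N:6]=[C:9](\C)[N:3](CC)[C:8](C)=O`, the bond C8-N3 has to be made and the bond C8-N6 has to be broken. As drawn, from left to right, this step is a 1,3-shift of an acyl group between the two nitrogens of an amidine. The reactant `CCC[N:6]([C:8](C)=O)/[C:9](C)=[N:3]/CC` is an open-chain amidine with an acetyl group on one nitrogen. The amidine carbon C9 carries a methyl group and sits between the two nitrogens. N6 is joined to C9 by a single bond and also bears a propyl group and the acetyl group, whose carbonyl carbon is C8. That carbon carries a methyl group and the carbonyl oxygen besides. N3 is joined to C9 by a double bond and bears an ethyl group, and it has no bond to C8 in the reactant. In the same step, N6-C9 rises to a double bond and C9-N3 drops to a single bond. In the product `CCC/[N:6]=[C:9](\C)[N:3](CC)[C:8](C)=O`, N3 bears the acetyl group beside its ethyl group, and N6, doubly bonded to C9, is left with the propyl group. Both barriers are electronic energies in the gas phase, counted from the reactant at its lowest located minimum, on geometries from B3LYP-D3(BJ)/def2-SVP. The barrier of this step: 28.8 kcal/mol at B3LYP/def2-SVP; 29.0 kcal/mol at B3LYP-D3(BJ)/def2-SVP; the move, +0.2 kcal/mol. For that change the class's median is -0.2 kcal/mol over 76 steps computed alike; eight of ten lie between -1.0 kcal/mol and +0.7 kcal/mol; this step lies inside that span. A small median move, -0.2 kcal/mol: the allowance is what to mind; the barrier at B3LYP-D3(BJ)/def2-SVP of a next step computed alike is estimated by its barrier at B3LYP/def2-SVP with the class's median added, give or take 0.9 kcal/mol: eight of ten or more of the counted steps lay inside. If nothing is added, this step's barrier at B3LYP/def2-SVP is 0.2 kcal/mol off the one at B3LYP-D3(BJ)/def2-SVP; adding the median gives 28.6 kcal/mol and leaves 0.4 kcal/mol: within the allowance; here the barrier at B3LYP/def2-SVP taken as it is lies nearer than the sum. This step belongs to the 76 steps counted.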